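Question: how does the step `COC(=O)[C@@:6]12C[C@@H](c3ccsc3)[C@@H:1]([CH:9]=[CH:2]1)[O:7][C:3]2=O>>COC(=O)[C:6]1=[CH:2][CH:9]=[CH:1][C@H](c2ccsc2)C1.O=[C:3]=[O:7]` run, bond by bond, and what does it cost?

C6 carries the ester group and is bonded to C2, to C3 and to a ring methylene. C3 is the carbonyl carbon of the lactone, and its single-bonded oxygen O7 leads on to C1. C1 stands next to the carbon that bears the thiophene ring, and it is bonded to C9. C9 and C2 share the drawn double bond, so a bridge of C3 and O7 spans C6 and C1. Comparing the two sides, C6-C3 breaks and C1-O7 breaks, and C3 and O7 leave as carbon dioxide. O7-C3 rises to a double bond. C6-C2 rises to a double bond, C9-C1 rises to a double bond, and C2-C9 drops to a single bond. The carbon bearing the thiophene ring stays saturated in the drawn product.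

As drawn, from left to right, this step is a retro-Diels-Alder loss of carbon dioxide from the bicyclic adduct of a 2-pyrone and an alkene.

From these structures the forecaster expected one stage with a single transition state and no intermediate. The forecaster judged C1-O7 to be the more polar and weaker bond and expected it to change earlier. Its stretching was expected to be helped by C3 taking on the look of the carbon of carbon dioxide. C6-C3 was expected to lag until the conjugation of the new diene with the ester group matured. The forecaster thought the ester group and the emerging conjugation should lower the cost of the step somewhat. The forecaster expected the transition state to sit near the middle of the path with both bonds stretched.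

Now the path. By bond order is meant the Wiberg bond order in the IAO basis. What follows is electronic energy at B3LYP-D3(BJ)/def2-SVP in the gas phase wherever nothing else is named, with each barrier counted from the minimum at the reactant end of the path. C6-C3 and C1-O7 are the bonds to look at: 5% into the stretch of the path in which the bonds change, the electronic energy at B3LYP-D3(BJ)/def2-SVP in the gas phase stands at 8.4 kcal/mol above the minimum at the reactant end of the path; C6-C3 is 1.56 Å long (bond order 0.88), C1-O7 is 1.65 Å long (0.79).

Where does the transition state lie? The transition state comes at 50% of the stretch of the path in which the bonds change. The blind forecast that the transition state would be central holds: judged by how far the bond changes have come at the transition state, 54% on average (under 40% early, over 60% late), the transition state is central; the per cent of the stretch says where it lies on the way, which is another measure.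

The climb comes out as a barrier in electronic energy above the minimum at the reactant end of the path at ωB97M-V/def2-TZVP//B3LYP-D3(BJ)/def2-SVP in the gas phase that comes to 35.7 kcal/mol. Beside it stands a barrier in electronic energy above the minimum at the reactant end of the path at B3LYP-D3(BJ)/def2-SVP in the gas phase that comes to 28.6 kcal/mol. The blind forecast of 32.0 kcal/mol for the barrier in electronic energy above the minimum at the reactant end of the path at B3LYP-D3(BJ)/def2-SVP in the gas phase lies 3.4 kcal/mol over the calculated value.

Do C1-O7 and C6-C3 change together or one after the other? C1-O7 is half changed at 38% of the stretch of the path in which the bonds change, while C6-C3 is half changed at 57% of that stretch. At the transition state, C1-O7 is further along than C6-C3. As to the sequence, the blind forecast that C1-O7 would change before C6-C3 along the path holds: along the path C6-C3 lags behind C1-O7. The forecast that the path would run in one stage holds: along the path the bonds change in one stage.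

Then C6-C3 and C1-O7 come up once more: 76% into the stretch of the path in which the bonds change, the electronic energy at B3LYP-D3(BJ)/def2-SVP in the gas phase stands at 19.4 kcal/mol above the minimum at the reactant end of the path; C6-C3 is 2.15 Å long (bond order 0.21), C1-O7 is 2.30 Å long (0.08).

The point at 76% of that stretch is not the path's end: its energy stands 33.8 kcal/mol above the minimum at the product end of the path. The step comes with a reaction energy of -14.4 kcal/mol in electronic energy between the minima at the two ends of the path at B3LYP-D3(BJ)/def2-SVP in the gas phase.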